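Student: Which bonds change when these two molecules meet, and what does the calculation make of the step?

Tutor: Start with what the drawing puts on the atoms that react: `COC(=O)[c:6]1c(=O)o[cH:3][cH:9][cH:5]1.COC(=O)[CH:2]=[CH2:1]>>COC(=O)[C@@:6]12C(=O)O[C@@H:3]([CH:9]=[CH:5]1)[C@H:2](C(=O)OC)[CH2:1]2`. As drawn, from left to right, this step is a Diels-Alder reaction of a 2-pyrone with an alkene. In the pyrone `COC(=O)[c:6]1[cH:5][cH:9][cH:3]oc1=O`, C6 carries a methyl ester group and stands beside the ring carbonyl carbon, while C3 carries one hydrogen and is bonded to the ring oxygen. That ring has six members, five carbons and one oxygen. C9 and C5, each with one hydrogen, link C3 to C6 along the other side of the ring. The alkene `[CH2:1]=[CH:2]C(=O)OC` brings two carbons to the step: C2 carries a methyl ester group and one hydrogen, and C1 is a methylene end with two hydrogens. The product `COC(=O)[C@@H:2]1[CH2:1][C@@:6]2(C(=O)OC)[CH:5]=[CH:9][C@@H:3]1OC2=O` is a single molecule built from both partners. C6-C1 and C3-C2 are its two new bonds, and no bond breaks. C1-C2 drops to a single bond, C6-C5 and C9-C3 each drop to a single bond, and C5-C9 rises to a double bond. In the product, C6 has no hydrogen and is bonded to the ester carbon, the ring carbonyl carbon, C5 and C1. C3 keeps its hydrogen and is bonded to the ring oxygen, C9 and C2. C2 now holds C3, C1, its ester carbon and its hydrogen. C6 and C3 are bridgeheads joined by three bridges of two atoms each: the carbonyl carbon with the oxygen, C5 with C9, and C1 with C2. The product is drawn with a defined configuration at C6, C3 and C2.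

A reaction energy is the difference between the separate, relaxed molecules of the two sides; one set of geometries, optimised at B3LYP-D3(BJ)/def2-SVP, serves both levels; the energies are electronic, in the gas phase. From B3LYP/def2-SVP to B3LYP-D3(BJ)/def2-SVP this step's reaction energy goes from -15.8 kcal/mol to -25.8 kcal/mol, a shift of -10.0 kcal/mol. Among the 317 steps counted for this class, the same change of level shifts the reaction energy by -10.4 kcal/mol in the median, by -12.2 kcal/mol to -8.8 kcal/mol in eight of ten; this step is among those counted and lies inside that span. As to a further step of the class, take 10.4 kcal/mol off the value at B3LYP/def2-SVP, and the result estimates that step's reaction energy at B3LYP-D3(BJ)/def2-SVP, give or take 1.8 kcal/mol (how far that span reaches from its median); such a margin covers the move from one level to the other and says nothing of the error left at the second. For this step the rule yields -15.8 kcal/mol less 10.4 kcal/mol, that is -26.2 kcal/mol; the calculation at B3LYP-D3(BJ)/def2-SVP has -25.8 kcal/mol; the difference, 0.4 kcal/mol, is inside the margin.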